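All right, let us look at what is drawn on the board: `CC[C:3]#[N+:8][O-:1].CS[C:7]1=[CH:5]C(=O)C=CC1=O>>CC[C:3]1=[N:8][O:1][C@@:7]2(SC)C(=O)C=CC(=O)[C@@H:5]12`. In the left partner, C3 carries an ethyl group and is bonded to N8, and N8 carries O1, with a formal positive charge on N8 and a formal negative charge on O1. In the right partner, C7 carries a methylthio group and C5 carries a hydrogen. These two atoms share a double bond inside a six-membered ring with two carbonyl groups, and each of them stands next to one of the carbonyl carbons.

Reading across the arrow, C3-C5 forms and O1-C7 forms, so two bonds form and a five-membered ring closes through C3, N8, O1, C7 and C5. C5-C7 drops to a single bond, and C3-N8 drops from a triple to a double bond. The step drawn here, read from left to right, is a 1,3-dipolar cycloaddition of a nitrile oxide to an alkene.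

How high is the saddle point between these two ends? And when we say "the barrier", which number do we mean, given that one saddle point carries several correct values?

For our purposes, unless something else is named, an energy here is an electronic energy at ωB97M-V/def2-TZVP on geometries from B3LYP-D3(BJ)/def2-SVP in the gas phase and a barrier is counted from the separated molecules. On that footing the step has a barrier of 5.1 kcal/mol at ωB97M-V/def2-TZVP//B3LYP-D3(BJ)/def2-SVP in the gas phase, in electronic energy, above the separated molecules. That is our bare starting value, and we now go through the other kinds of energy one at a time.

Adding zero-point energy, the step has a barrier of 5.8 kcal/mol at ωB97M-V/def2-TZVP//B3LYP-D3(BJ)/def2-SVP in the gas phase, in electronic energy with zero-point energy, above the separated molecules. Going from electronic energy to electronic energy with zero-point energy at B3LYP-D3(BJ)/def2-SVP in the gas phase moves the barrier, counted from the separated molecules, by 0.7 kcal/mol: the two values count as about the same.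

Enthalpy comes next, where the step has a barrier of 5.3 kcal/mol at ωB97M-V/def2-TZVP//B3LYP-D3(BJ)/def2-SVP in the gas phase, in enthalpy, above the separated molecules. Going from electronic energy to enthalpy at B3LYP-D3(BJ)/def2-SVP in the gas phase moves the barrier, counted from the separated molecules, by 0.2 kcal/mol: the two values count as about the same.

Now we turn to free energy, and the step has a barrier of 19.6 kcal/mol at ωB97M-V/def2-TZVP//B3LYP-D3(BJ)/def2-SVP in the gas phase, in free energy (harmonic, 1 atm), above the separated molecules. Going from electronic energy to free energy (harmonic, 1 atm) at B3LYP-D3(BJ)/def2-SVP in the gas phase raises the barrier, counted from the separated molecules, by 14.5 kcal/mol.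

What happens when we change the treatment of the low modes? Here the step has a barrier of 19.9 kcal/mol at ωB97M-V/def2-TZVP//B3LYP-D3(BJ)/def2-SVP in the gas phase, in free energy (low modes after Grimme, 1 atm), above the separated molecules. Going from electronic energy to free energy (low modes after Grimme, 1 atm) at B3LYP-D3(BJ)/def2-SVP in the gas phase raises the barrier, counted from the separated molecules, by 14.8 kcal/mol.

One more choice remains. The standard state of a free energy for dissolved species is the reference concentration at which each species is taken to be present.

With the molar standard state, the step has a barrier of 17.7 kcal/mol at ωB97M-V/def2-TZVP//B3LYP-D3(BJ)/def2-SVP in the gas phase, in free energy (harmonic, 1 M), above the separated molecules. Going from electronic energy to free energy (harmonic, 1 M) at B3LYP-D3(BJ)/def2-SVP in the gas phase raises the barrier, counted from the separated molecules, by 12.6 kcal/mol.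

Keeping that standard state and taking the low modes after Grimme, the step has a barrier of 18.0 kcal/mol at ωB97M-V/def2-TZVP//B3LYP-D3(BJ)/def2-SVP in the gas phase, in free energy (low modes after Grimme, 1 M), above the separated molecules. Going from electronic energy to free energy (low modes after Grimme, 1 M) at B3LYP-D3(BJ)/def2-SVP in the gas phase raises the barrier, counted from the separated molecules, by 12.9 kcal/mol.

Where does the step lead?

The step has a reaction energy of -22.2 kcal/mol at B3LYP-D3(BJ)/def2-SVP in the gas phase, in electronic energy, between the minima at the two ends of the path.

It also has a reaction energy of -32.5 kcal/mol at ωB97M-V/def2-TZVP//B3LYP-D3(BJ)/def2-SVP in the gas phase, in electronic energy, between the minima at the two ends of the path.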